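The reactant `[CH2:5]=[C:1](O)/[C:7](C)=[C:2](\C)N` is an open chain of four reacting carbons, C5, C1, C7 and C2. C5 is a terminal methylene end. C1, next to it, bears a hydroxy group. C7 carries a methyl group, and C2 at the other terminus carries a methyl group and an amino group. The product `CC1=C(O)CC1(C)N` holds the same four carbons in a ring of four atoms.

Which bonds must change? The drawn structures show that C2-C5 forms, and this is the only change in connectivity. C1-C5 drops to a single bond. C7-C2 drops to a single bond. C1-C7 rises to a double bond. The whole step is `C/[C:7]([C:1](O)=[CH2:5])=[C:2](/C)N>>C[C:7]1=[C:1](O)[CH2:5][C:2]1(C)N`.

What would one expect from the structures alone? The forecaster reasoned that the two termini join while the double bonds rearrange in the same motion, so that the path should run in a single stage through a single transition state. It reasoned that a small ring which gives up the conjugation of the open chain should lie above the reactant, and that the transition state should therefore look like the partly made ring. The forecaster thought that the amino and hydroxy groups should ease the closure. It expected the methyl groups and the quaternary carbon made at C2 to work the other way. The forecaster concluded that the barrier should lie somewhat under that of a chain without such groups.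

Two conventions are needed for what comes next. For the energies, unless something else is named, an energy here is an electronic energy at B3LYP-D3(BJ)/def2-SVP in the gas phase, and a barrier is counted from the minimum at the reactant end of the path. For the bonding, charges are IAO charges and bond orders are Wiberg bond orders in the IAO basis.

Where do the two termini stand at the start of the stretch? The calculation gives a point there: at 1% of the stretch of the path in which the bonds change the electronic energy at B3LYP-D3(BJ)/def2-SVP in the gas phase is 17.6 kcal/mol above the minimum at the reactant end of the path, with C2-C5 at 2.74 Å (bond order 0.10).

The thing to watch from here is the distance between C2 and C5 and the bond order that goes with it. Where does the top of the path lie? According to the calculation, the transition state comes at 59% of the stretch of the path in which the bonds change. On its position, the blind forecast that the transition state would be late does not hold: judged by how far the bond changes have come, the transition state is central.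

How high is that top? The calculation gives a barrier of 34.2 kcal/mol in electronic energy above the minimum at the reactant end of the path at B3LYP-D3(BJ)/def2-SVP in the gas phase. With the second functional on the same geometries it gives a barrier of 36.0 kcal/mol in electronic energy above the minimum at the reactant end of the path at ωB97M-V/def2-TZVP//B3LYP-D3(BJ)/def2-SVP in the gas phase. On the height, the blind forecast of 38.0 kcal/mol for the barrier in electronic energy above the minimum at the reactant end of the path at B3LYP-D3(BJ)/def2-SVP in the gas phase came out 3.8 kcal/mol too high.

What does the new bond look like beyond the top, toward the product end? The calculation places a point there: at 74% of the stretch of the path in which the bonds change the electronic energy at B3LYP-D3(BJ)/def2-SVP in the gas phase is 31.3 kcal/mol above the minimum at the reactant end of the path, with C2-C5 at 2.02 Å (bond order 0.66).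

Do the four bonds change in one sweep? On the course of the path, the blind forecast that the path would run in one stage holds: along the path the bonds change in one stage.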